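In `C/[N:2]=[C:3](C)/[CH:7]=[C:8](/C#N)[CH3:5]>>C[NH:2]/[C:3](C)=[CH:7]\[C:8](C#N)=[CH2:5]`, the reacting atoms can be read off the two sides. N2 carries a methyl group and is doubly bonded to C3, which bears another methyl group. C3 is joined to C7, a carbon with one hydrogen, and C7 is doubly bonded to C8. C8 carries the cyano group and also the methyl group whose carbon is C5, and H5 is one of the hydrogens on C5. On the product side, N2 holds the former H5 and its methyl group, and C5 has become a methylene end on C8. The H5-C5 bond breaks and the H5-N2 bond forms. As drawn, C5-C8 and C7-C3 each rise to a double bond, while C8-C7 and C3-N2 each drop to a single bond. As drawn, from left to right, this step is a [1,5] sigmatropic shift of hydrogen from a methyl group, cis to the imine carbon and facing the lone pair of nitrogen, to the nitrogen of a 1-azadiene, giving a dienamine.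

The saddle point and the minima on both sides were optimised at B3LYP-D3(BJ)/def2-SVP, and each of the other levels is a single point on those geometries. How high is the barrier for carrying H5 across to N2, and what does each level give for this one saddle point? The setting, unless another is named: electronic energy, B3LYP-D3(BJ)/def2-SVP, the gas phase, with a barrier measured from the reactant at its lowest located minimum.

The starting value for this shift of H5 is a barrier that comes to 23.3 kcal/mol above the reactant at its lowest located minimum, in electronic energy at B3LYP-D3(BJ)/def2-SVP in the gas phase. The first single point returns a barrier that comes to 28.9 kcal/mol above the reactant at its lowest located minimum, in electronic energy at M06-2X/6-31G(d)//B3LYP-D3(BJ)/def2-SVP in the gas phase. The second returns a barrier that comes to 22.9 kcal/mol above the reactant at its lowest located minimum, in electronic energy at PBE0-D3(BJ)/def2-TZVP//B3LYP-D3(BJ)/def2-SVP in the gas phase. The third brings a barrier that comes to 27.7 kcal/mol above the reactant at its lowest located minimum, in electronic energy at ωB97M-V/def2-TZVP//B3LYP-D3(BJ)/def2-SVP in the gas phase. The fourth brings a barrier that comes to 26.7 kcal/mol above the reactant at its lowest located minimum, in electronic energy at ωB97X-D/6-311+G(d,p)//B3LYP-D3(BJ)/def2-SVP in the gas phase.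

What separates the two minima, the azadiene side and the dienamine side? The starting value here is a reaction energy of -1.6 kcal/mol between the reactant and the product, each at its lowest located minimum, in electronic energy at B3LYP-D3(BJ)/def2-SVP in the gas phase. The first single point returns a reaction energy of 2.9 kcal/mol between the reactant and the product, each at its lowest located minimum, in electronic energy at M06-2X/6-31G(d)//B3LYP-D3(BJ)/def2-SVP in the gas phase. The second returns a reaction energy of -1.7 kcal/mol between the reactant and the product, each at its lowest located minimum, in electronic energy at PBE0-D3(BJ)/def2-TZVP//B3LYP-D3(BJ)/def2-SVP in the gas phase. The third brings a reaction energy of 0.4 kcal/mol between the reactant and the product, each at its lowest located minimum, in electronic energy at ωB97M-V/def2-TZVP//B3LYP-D3(BJ)/def2-SVP in the gas phase. The fourth brings a reaction energy of 0.2 kcal/mol between the reactant and the product, each at its lowest located minimum, in electronic energy at ωB97X-D/6-311+G(d,p)//B3LYP-D3(BJ)/def2-SVP in the gas phase.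

How far does each barrier stand from the starting value? Taking the single points in the same order, from B3LYP-D3(BJ)/def2-SVP to M06-2X/6-31G(d)//B3LYP-D3(BJ)/def2-SVP the barrier, counted from the reactant at its lowest located minimum, rises by 5.6 kcal/mol; both barriers are in electronic energy in the gas phase. Next, from B3LYP-D3(BJ)/def2-SVP to PBE0-D3(BJ)/def2-TZVP//B3LYP-D3(BJ)/def2-SVP the barrier, counted from the reactant at its lowest located minimum, moves by 0.4 kcal/mol: the two values count as about the same; both barriers are in electronic energy in the gas phase. Then, from B3LYP-D3(BJ)/def2-SVP to ωB97M-V/def2-TZVP//B3LYP-D3(BJ)/def2-SVP the barrier, counted from the reactant at its lowest located minimum, rises by 4.4 kcal/mol; both barriers are in electronic energy in the gas phase. Finally, from B3LYP-D3(BJ)/def2-SVP to ωB97X-D/6-311+G(d,p)//B3LYP-D3(BJ)/def2-SVP the barrier, counted from the reactant at its lowest located minimum, rises by 3.4 kcal/mol; both barriers are in electronic energy in the gas phase.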